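`N[C:6](=O)/[C:3](N)=[C:4](/N)[C:8](N)=O`

The ring in which the bonds change has four atoms at the saddle point, C3, C4, C8 and C6, and it belongs to the reaction `N[C:6](=O)/[C:3](N)=[C:4](/N)[C:8](N)=O>>N[C:6](=O)[C:8](N)=O.N[C:3]#[C:4]N`. This step is classed by the bonds that change in it: a carbon-carbon bond forms, two carbon-carbon bonds break and a carbon-carbon double bond becomes a triple bond; the other members are steps that start from one molecule, taken from a public data set and computed anew, that share this pattern. For the class it counts which bonds change and which of them share an atom, nothing else in the molecule; no member has more than 10 non-hydrogen atoms.

The reactant `N[C:6](=O)/[C:3](N)=[C:4](/N)[C:8](N)=O` is a single uncharged molecule with a chain of four carbon atoms, C6, C3, C4 and C8, and a carbon-carbon double bond between the two inner atoms. C3 and C4 each carry one amino group and one carboxamide group. C6 is the carbonyl carbon of the carboxamide group on C3, and C8 is the carbonyl carbon of the carboxamide group on C4. Each of these two atoms bears a carbonyl oxygen and an amino group. As drawn, C6 and C8 stand on the same side of the C3-C4 double bond, and the amino groups on C3 and C4 share the opposite side. C6 and C8 are linked in the reactant only through C3 and C4. None of the four carbon atoms bears a hydrogen atom. In this step C6-C3 breaks and C8-C4 breaks, which detaches both carboxamide groups from the central pair of carbon atoms. C8-C6 forms between the two carbonyl carbons, and C3-C4 rises to a triple bond. One molecule gives two: the new single bond creates `N[C:6](=O)[C:8](N)=O`, where C6 and C8 each bear a carbonyl oxygen, an amino group and each other, and the new triple bond creates `N[C:3]#[C:4]N`, where C3 and C4 each bear one amino group and each other.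

B3LYP-D3(BJ)/def2-SVP for energies, geometries and harmonic frequencies alike, an ideal gas at 298.15 K and 1 atm; in this class one molecule passes through the saddle point, and barriers count from the minimum at the reactant end of the path. Zero-point energy, thermal enthalpy and entropy all change on the way up; the first two changes, and minus the temperature times the third, make the electronic barrier a free energy of activation. This step's barrier: 97.6 kcal/mol in electronic energy, 94.5 kcal/mol in free energy; the correction is -3.1 kcal/mol. -0.3 kcal/mol is the entropy term by itself: translation and nearly all rotation of the single molecule carry through to the saddle point unchanged. Among 52 steps of this class the correction runs from -4.0 kcal/mol to -2.1 kcal/mol in four cases of five, with -3.0 kcal/mol as its median; the step told here lies inside that range. To estimate a further step of this class, take 3.0 kcal/mol off its electronic barrier and expect to be within 1.0 kcal/mol, as for at least four in five counted steps. Here: 94.6 kcal/mol with the median correction, 94.5 kcal/mol by the calculation: 0.1 kcal/mol apart, inside the margin.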